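The bonds to make and break come straight off this drawing: `C1CC1[C:2]#[CH:6].C[BH:1]C>>C[B:1](C)/[CH:6]=[CH:2]/C1CC1`. C6-B1 forms, C2-H1 forms and B1-H1 breaks. As drawn, from left to right, this step is a hydroboration of an alkyne by a free monomeric borane, boron and hydrogen adding to one side over four centres. On the left stands ethynylcyclopropane, `[CH:6]#[C:2]C1CC1`, a terminal alkyne on a three-membered carbon ring. In this molecule, C6 carries one hydrogen, C2 carries the cyclopropyl group, and a triple bond joins the two atoms. Its partner is dimethylborane, `C[BH:1]C`, whose boron atom B1 carries two methyl groups and the hydrogen H1. H1 passes from B1 to C2. The atoms C6 and C2 are now joined by a double bond. The product, `C[B:1](C)/[CH:6]=[CH:2]/C1CC1`, is an alkenylborane, with B1 and the cyclopropyl group drawn trans across that double bond. The two levels differ in how the energy is computed, not in the structures: the geometries are those of B3LYP-D3(BJ)/def2-SVP; the comparison is of electronic energies in the gas phase; by reaction energy is meant the difference between the separate, relaxed molecules of the two sides. For this step the calculation gives a reaction energy of -50.3 kcal/mol at M06-2X/def2-TZVP and of -52.0 kcal/mol at ωB97M-V/def2-TZVP; the shift is -1.7 kcal/mol. Among the 104 steps counted for this class, the same change of level shifts the reaction energy by -1.9 kcal/mol in the median, by -2.3 kcal/mol to -1.4 kcal/mol in eight of ten; this step is among those counted and lies inside that span. Given a further step of the class, its reaction energy at M06-2X/def2-TZVP less 1.9 kcal/mol stands for the one at ωB97M-V/def2-TZVP; 0.5 kcal/mol is the margin (how far that span reaches from its median); what the margin covers is the shift's spread among the counted steps, not the error of either level. For this step the rule yields -50.3 kcal/mol less 1.9 kcal/mol, that is -52.2 kcal/mol, where ωB97M-V/def2-TZVP gives -52.0 kcal/mol; the two values lie 0.2 kcal/mol apart, inside the margin.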